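`C[C:4](=[CH2:9])[O:2][CH2:7]/[CH:5]=[CH:6]/C#N`

Notes to self on what a quoted barrier refers to, using one rearrangement as the example.

The ring in which the bonds change runs O2, C4, C9, C6, C5, C7: six atoms, and at the transition state they form a boat. The reactant is `C[C:4](=[CH2:9])[O:2][CH2:7]/[CH:5]=[CH:6]/C#N`. O2 links the methyl-bearing carbon C4, which carries the methylene C9, to the methylene C7 of the chain that ends in the cyano group on C6. Reading across to the product `C[C:4]([CH2:9][C@H:6](C#N)[CH:5]=[CH2:7])=[O:2]`: C9-C6 forms and O2-C7 breaks. C4-O2 rises to a double bond, and C7-C5 rises to a double bond. C9-C4 drops to a single bond, and C5-C6 drops to a single bond. One bond made, one broken, all in the same step, and C6 ends up as a stereocentre carrying the cyano group.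

Open questions before any number. How high is the saddle point above the reactant? And how does that height depend on which kind of energy I quote?

Convention for these notes: energies are given in electronic energy at ωB97M-V/def2-TZVP//B3LYP-D3(BJ)/def2-SVP in the gas phase, unless something else is named, and a barrier is counted from the reactant at its lowest located minimum.

Starting with the bare quantity, the boat saddle point comes with a barrier of 38.3 kcal/mol in electronic energy above the reactant at its lowest located minimum at ωB97M-V/def2-TZVP//B3LYP-D3(BJ)/def2-SVP in the gas phase.

Next layer is zero-point energy. It is the vibrational energy that a molecule keeps even in its lowest vibrational state, and it differs between a minimum and a saddle point. With it included I get a barrier of 36.7 kcal/mol in electronic energy with zero-point energy above the reactant at its lowest located minimum at ωB97M-V/def2-TZVP//B3LYP-D3(BJ)/def2-SVP in the gas phase. The correction itself comes from the frequencies: going from electronic energy to electronic energy with zero-point energy at B3LYP-D3(BJ)/def2-SVP in the gas phase lowers the barrier, counted from the reactant at its lowest located minimum, by 1.6 kcal/mol.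

Then the thermal terms. On that step, going from electronic energy to enthalpy at B3LYP-D3(BJ)/def2-SVP in the gas phase lowers the barrier, counted from the reactant at its lowest located minimum, by 1.9 kcal/mol. The resulting number to write down is a barrier of 36.4 kcal/mol in enthalpy above the reactant at its lowest located minimum at ωB97M-V/def2-TZVP//B3LYP-D3(BJ)/def2-SVP in the gas phase.

What happens on going on to free energy? Here going from electronic energy to free energy (harmonic, 1 atm) at B3LYP-D3(BJ)/def2-SVP in the gas phase moves the barrier, counted from the reactant at its lowest located minimum, by 0.8 kcal/mol, which counts as about the same. The calculation yields a barrier of 37.5 kcal/mol in free energy (harmonic, 1 atm) above the reactant at its lowest located minimum at ωB97M-V/def2-TZVP//B3LYP-D3(BJ)/def2-SVP in the gas phase.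

Does the handling of the low modes matter for this one? Treated the other way, the same saddle point has a barrier of 37.3 kcal/mol in free energy (low modes after Grimme, 1 atm) above the reactant at its lowest located minimum at ωB97M-V/def2-TZVP//B3LYP-D3(BJ)/def2-SVP in the gas phase.

Last item is the standard state; one molecule goes in and one comes out. With the Grimme treatment kept, the entry is a barrier of 37.3 kcal/mol in free energy (low modes after Grimme, 1 M) above the reactant at its lowest located minimum at ωB97M-V/def2-TZVP//B3LYP-D3(BJ)/def2-SVP in the gas phase. Back on the harmonic treatment, the entry for my notes is a barrier of 37.5 kcal/mol in free energy (harmonic, 1 M) above the reactant at its lowest located minimum at ωB97M-V/def2-TZVP//B3LYP-D3(BJ)/def2-SVP in the gas phase.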